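`CO/[CH:1]=[CH:7]/[CH:5]=[CH2:4].O=C1NC(=O)[CH:9]=[CH:3]1`

C1 carries a methoxy group, and C4, at the other end of the same four-carbon chain, is a bare methylene end. In the other molecule, C3 and C9 are the two alkene carbons of a cyclic imide, each bonded to a carbonyl carbon. What has to happen to these atoms? The step as drawn is `CO/[CH:1]=[CH:7]/[CH:5]=[CH2:4].O=C1NC(=O)[CH:9]=[CH:3]1>>CO[C@@H:1]1[CH:7]=[CH:5][CH2:4][C@@H:3]2C(=O)NC(=O)[C@H:9]12`. As drawn, from left to right, this step is a Diels-Alder reaction. Two bonds form, as C4-C3 and C1-C9 close a new ring. C7-C1, C4-C5 and C3-C9 each drop to a single bond, and C5-C7 rises to a double bond. The transition state is endo, with the reacting atoms in a ring of six atoms.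

How high should such a step be, judged from the drawing alone? The forecaster reasoned that the methoxy oxygen made the diene electron-rich. It reasoned that the two carbonyl groups made the dienophile strongly electron-poor. A small gap between the frontier orbitals should then keep the barrier low. The forecaster argued that bringing the molecules together and distorting the diene would still cost energy. For the overall energy, the forecaster reasoned that two new carbon-carbon single bonds gained for two pi bonds would make the reaction strongly exothermic.

Before any figure can be weighed, what exactly is it a figure of? Here the level is ωB97M-V/def2-TZVP//B3LYP-D3(BJ)/def2-SVP in the gas phase, energies are told in electronic energy and a barrier is measured from the separated molecules, save where something else is named. How high is the saddle point, then? The calculation arrives at a barrier that comes to 10.8 kcal/mol in electronic energy above the separated molecules at ωB97M-V/def2-TZVP//B3LYP-D3(BJ)/def2-SVP in the gas phase. The blind forecast of 13.0 kcal/mol for the barrier in electronic energy above the separated molecules at ωB97M-V/def2-TZVP//B3LYP-D3(BJ)/def2-SVP in the gas phase turned out 2.2 kcal/mol too high.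

Is the separated pair the one place to start counting? The two partners also form a complex, a minimum at the reactant end of the path. From that minimum the calculation reports a barrier that comes to 14.4 kcal/mol in electronic energy above the complex of the two partners at ωB97M-V/def2-TZVP//B3LYP-D3(BJ)/def2-SVP in the gas phase. How far apart do the two zeros lie? Counted from the complex of the two partners the barrier in electronic energy at B3LYP-D3(BJ)/def2-SVP in the gas phase is 7.0 kcal/mol higher than counted from the separated molecules. Keep basis-set superposition in mind: with a double-zeta basis, partners that sit close use each other's basis functions, so the complex and the saddle point both come out a few kcal/mol too low relative to the separated molecules.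

That leaves the method to question. What do other levels make of identical structures? Keeping the structures of the saddle point and of the minima on both sides as B3LYP-D3(BJ)/def2-SVP gave them, the barrier in electronic energy above the separated molecules in the gas phase is 3.5 kcal/mol at B3LYP-D3(BJ)/def2-SVP, 3.5 kcal/mol at B3LYP-D3(BJ)/6-31G(d), 10.0 kcal/mol at M06-2X/def2-TZVP, 7.3 kcal/mol at ωB97X-D/def2-SVP and 10.8 kcal/mol at ωB97M-V/def2-TZVP. Each of these can be set against the level that made the geometries. The first comparison keeps the functional: from B3LYP-D3(BJ)/def2-SVP to B3LYP-D3(BJ)/6-31G(d)//B3LYP-D3(BJ)/def2-SVP the barrier, counted from the separated molecules, moves by 0.0 kcal/mol: the two values count as about the same; both barriers are in electronic energy in the gas phase. Next, from B3LYP-D3(BJ)/def2-SVP to M06-2X/def2-TZVP//B3LYP-D3(BJ)/def2-SVP the barrier, counted from the separated molecules, rises by 6.5 kcal/mol; both barriers are in electronic energy in the gas phase. Then, from B3LYP-D3(BJ)/def2-SVP to ωB97X-D/def2-SVP//B3LYP-D3(BJ)/def2-SVP the barrier, counted from the separated molecules, rises by 3.8 kcal/mol; both barriers are in electronic energy in the gas phase.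

Where does the step lead? The step ends with a reaction energy of -44.8 kcal/mol in electronic energy between the separate, relaxed molecules of the two sides at ωB97M-V/def2-TZVP//B3LYP-D3(BJ)/def2-SVP in the gas phase. The blind forecast of -40.0 kcal/mol for the reaction energy in electronic energy between the separate, relaxed molecules of the two sides at ωB97M-V/def2-TZVP//B3LYP-D3(BJ)/def2-SVP in the gas phase turned out 4.8 kcal/mol too high. The path itself closes with a reaction energy of -35.8 kcal/mol in electronic energy between the minima at the two ends of the path at ωB97M-V/def2-TZVP//B3LYP-D3(BJ)/def2-SVP in the gas phase. The geometry's own level has a reaction energy of -31.0 kcal/mol in electronic energy between the minima at the two ends of the path at B3LYP-D3(BJ)/def2-SVP in the gas phase.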